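`C[N:4]([C:7](CC#N)=[O:2])[Si:6](C)(C)C>>C/[N:4]=[C:7](\CC#N)[O:2][Si:6](C)(C)C`

`C[N:4]([CH:7]=[O:2])[Si:6](C)(C)C>>C/[N:4]=[CH:7]/[O:2][Si:6](C)(C)C`

Read from left to right, both reactions drawn here are of one class: each is a 1,3-shift of a silyl group from nitrogen to oxygen.

The single change between the two structures lies on C7: the cyanomethyl member carries a cyanomethyl group there, a methylene unit joined to a cyano group, and the hydrogen member carries a hydrogen atom. Apart from that group, the two reactants are drawn alike. Each is an amide, a cyanoacetamide in the cyanomethyl member and a formamide in the hydrogen member. Its nitrogen, N4, bears a methyl group and a trimethylsilyl group, with Si6 as the silicon atom, and is also bonded to the carbonyl carbon C7, which is double-bonded to O2.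

The same bonds change in both reactions. Si6-O2 forms and Si6-N4 breaks. N4-C7 rises to a double bond, and C7-O2 drops to a single bond. The changed group therefore stands on an atom that keeps the same three neighbours throughout, and that atom is directly bonded to both N4 and O2, the two atoms between which the silicon shifts. Each product is a silyl imidate, in which O2 bears the trimethylsilyl group and N4 retains its methyl group and its bond to C7.

Both members' barriers are counted from the reactant at its lowest located minimum; the level and the medium stay the same throughout: B3LYP-D3(BJ)/def2-SVP, in the gas phase; both kinds of energy rest on the geometries computed at B3LYP-D3(BJ)/def2-SVP, and the harmonic frequencies are computed there too; at 1.0 kcal/mol or less a gap counts as too close to call; the free energies are for 298.15 K, each molecule taken as an ideal gas at 1 atm.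

In electronic energy the barrier is 19.9 kcal/mol for the cyanomethyl member and 21.4 kcal/mol for the hydrogen member; between the two lies a gap of 1.5 kcal/mol, the cyanomethyl member being the lower.

In free energy one finds a barrier of 19.2 kcal/mol for the cyanomethyl member and of 21.2 kcal/mol for the hydrogen member: the two lie 2.0 kcal/mol apart, and the cyanomethyl member has the lower barrier.

The cyanomethyl member's barrier moves by -0.7 kcal/mol from electronic energy to free energy, the hydrogen member's by -0.2 kcal/mol; the hydrogen member's barrier less the cyanomethyl member's makes a gap of +1.5 kcal/mol before the change and of +2.0 kcal/mol after, a move of 0.5 kcal/mol.

Taking the counted pairs of the class together, 236 pairs of 163 reactions, 0.6 kcal/mol is the median size of a barrier's move and 0.5 kcal/mol that of a gap's; eight of ten gaps move by 1.2 kcal/mol or less; taken over the 158 pairs whose gap is called in electronic energy: the same order in free energy in 127, the other order in 2, too close to call in 29; the class's count takes in this pair too.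

Turning to a further pair of the class, the gap in free energy is estimated as the gap in electronic energy, plus or minus 1.2 kcal/mol in eight cases of ten; against a gap's 0.5 kcal/mol, a barrier's own median move is 0.6 kcal/mol: more, but not twice as much; the 1.2 kcal/mol comes from the spread of the gaps' moves and says nothing of the error of the harmonic treatment.

This pair's gap moves by 0.5 kcal/mol, within the allowance of 1.2 kcal/mol; the pair's order holds: the cyanomethyl member has the lower barrier in electronic energy and in free energy.

How often such an estimate holds was counted on some computed cases of the class; for further cases it may hold less often.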